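`COC(=O)C[N+:8](=[CH2:1])[O-:3].C1[CH:4]=[CH:6]1`

What does it do to this ring-forming step when the group on N8 is (methoxycarbonyl)methyl in one reaction and ethyl in the other?

Start with the ring of atoms in which the bonds change. At the transition state, which is exo, five reacting atoms make it up: C1, N8 and O3 from one partner, C4 and C6 from the other. The reaction of the (methoxycarbonyl)methyl member is `COC(=O)C[N+:8](=[CH2:1])[O-:3].C1[CH:4]=[CH:6]1>>COC(=O)C[N:8]1[CH2:1][C@@H:4]2C[C@@H:6]2[O:3]1`, and the ethyl member starts from `[CH2:1]=[N+:8]([O-:3])CC` with the same partner, `[CH:6]1=[CH:4]C1`. Reading the drawn structures, C1-C4 forms and O3-C6 forms. C1-N8 drops to a single bond, and C4-C6 drops to a single bond.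

The one change sits on N8. That atom takes on no new neighbour, and it stands directly next to C1 and O3, the two atoms of its molecule that each receive a new bond. In the (methoxycarbonyl)methyl member, the ester group is joined to N8 through one methylene carbon; the ethyl member has a methyl end in that place.

Two questions are open. What happens to the barrier? And at the transition state, how far has each new bond come in each member?

For the energies, barriers are counted from the separated molecules; unless something else is named they are given in electronic energy, in the gas phase, at ωB97M-V/def2-TZVP//B3LYP-D3(BJ)/def2-SVP. Going through the pair in the calculation, from the ethyl member to the (methoxycarbonyl)methyl member the barrier in electronic energy above the separated molecules at ωB97M-V/def2-TZVP//B3LYP-D3(BJ)/def2-SVP in the gas phase goes down by 2.5 kcal/mol, from 5.9 kcal/mol to 3.4 kcal/mol.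

Now the transition states. For what comes next, charges are IAO charges and bond orders are Wiberg bond orders in the IAO basis, at B3LYP-D3(BJ)/def2-SVP. Does one of C1-C4 and O3-C6 stand further on in the (methoxycarbonyl)methyl member? C1-C4 and O3-C6 are about equally far along at the transition state of the (methoxycarbonyl)methyl member. And with the ethyl group on N8? C1-C4 and O3-C6 are about equally far along at the transition state of the ethyl member. Where on the path does the saddle point stand? The transition state is early in both members. Placed side by side, the two members are about the same in the C1-C4 distance, the O3-C6 distance, the charge on C1, the charge on O3, the charge on C4 and the charge on C6, all at the transition state.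

The step ends in `COC(=O)CN1C[C@@H]2C[C@@H]2O1` for the one member and `CCN1C[C@@H]2C[C@@H]2O1` for the other. At that end of the path, the reaction energy in electronic energy between the separate, relaxed molecules of the two sides at ωB97M-V/def2-TZVP//B3LYP-D3(BJ)/def2-SVP in the gas phase for the ethyl member, -58.9 kcal/mol, is higher than that for the (methoxycarbonyl)methyl member, -61.6 kcal/mol. For a second view of the barriers, the barrier in electronic energy above the separated molecules at B3LYP-D3(BJ)/def2-SVP in the gas phase for the ethyl member, 1.6 kcal/mol, is higher than that for the (methoxycarbonyl)methyl member, -1.7 kcal/mol.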